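The reactant `C[n:3]1[n:4][c:7](-c2ccncc2)[o:9][c:1]1=O` holds a five-membered ring. N3 carries a methyl group and is bonded to N4 and to C1. C1 carries the carbonyl oxygen and is bonded to O9. C7 carries a pyridyl ring and is bonded to N4 and to O9, and N4 links N3 to C7. The step as drawn is `C[n:3]1[n:4][c:7](-c2ccncc2)[o:9][c:1]1=O>>C[N-:3][N+:4]#[C:7]c1ccncc1.O=[C:1]=[O:9]`. As drawn, from left to right, this step is a loss of carbon dioxide from a 1,3,4-oxadiazol-2(3H)-one to a nitrile imine. Two ring bonds break: C7-O9 and N3-C1.

The forecaster reasoned that the lone pair on N3 would be delocalized into the carbonyl at C1 and would make N3-C1 reluctant to stretch. It reasoned that stretching C7-O9 would place negative charge on O9, where the incipient carboxylate could accommodate it. Positive character on C7 would spread into the neighbouring nitrogen pair and the pyridyl ring. The forecaster expected C7-O9 to lengthen ahead of N3-C1, and it expected a single transition state. No intermediate should appear because the fragment left behind would have no reason to linger. The forecaster argued that the nitrile imine would be high in energy and that the transition state should resemble the products. For the barrier, the forecaster guessed a single figure from the severe heating it expected such a loss to need.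

What follows is electronic energy at B3LYP-D3(BJ)/def2-SVP in the gas phase wherever nothing else is named, with each barrier counted from the minimum at the reactant end of the path. The bond orders are of Wiberg's kind, in the IAO basis. Take C7-O9 and N3-C1 as the two bonds to watch. At 1% of the stretch of the path in which the bonds change the electronic energy at B3LYP-D3(BJ)/def2-SVP in the gas phase is 12.2 kcal/mol above the minimum at the reactant end of the path, with C7-O9 at 1.49 Å (bond order 0.97), N3-C1 at 1.38 Å (1.11).

Where does the transition state lie? The transition state lies at 55% of the stretch of the path in which the bonds change.

What do C7-O9 and N3-C1 look like there? At 55% of the stretch of the path in which the bonds change the electronic energy at B3LYP-D3(BJ)/def2-SVP in the gas phase is 55.5 kcal/mol above the minimum at the reactant end of the path, with C7-O9 at 2.45 Å (bond order 0.12), N3-C1 at 1.69 Å (0.59).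

How high is the climb to this point? The calculation gives a barrier in electronic energy above the minimum at the reactant end of the path at ωB97M-V/def2-TZVP//B3LYP-D3(BJ)/def2-SVP in the gas phase that comes to 62.3 kcal/mol. Beside it stands a barrier in electronic energy above the minimum at the reactant end of the path at B3LYP-D3(BJ)/def2-SVP in the gas phase that comes to 55.5 kcal/mol. The blind forecast of 42.0 kcal/mol for the barrier in electronic energy above the minimum at the reactant end of the path at B3LYP-D3(BJ)/def2-SVP in the gas phase came out 13.5 kcal/mol too low.

Do the two bonds change together or one after the other? The blind forecast that C7-O9 would change before N3-C1 along the path holds: along the path C7-O9 changes before N3-C1. C7-O9 reaches half of its change at 28% of the stretch of the path in which the bonds change, and N3-C1 reaches half of its change at 56% of that stretch.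

How far have the bond changes come at the transition state? The blind forecast that the transition state would be late holds: judged by how far the bond changes have come at the transition state, 69% on average (under 40% early, over 60% late), the transition state is late; the per cent of the stretch says where it lies on the way, which is another measure.

And how many stages does the path have? The blind forecast that the path would run in one stage holds: the path runs in one stage.

Look once more at C7-O9 and N3-C1. At 75% of the stretch of the path in which the bonds change the electronic energy at B3LYP-D3(BJ)/def2-SVP in the gas phase is 53.1 kcal/mol above the minimum at the reactant end of the path, with C7-O9 at 2.70 Å (bond order 0.03), N3-C1 at 1.93 Å (0.33).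

The point at 75% of that stretch is not the path's end: its energy stands 10.5 kcal/mol above the minimum at the product end of the path. The calculation gives a 42.6 kcal/mol reaction energy in electronic energy between the minima at the two ends of the path at B3LYP-D3(BJ)/def2-SVP in the gas phase.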